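In `COC[C:6]1=[C:7](OC)[C@@H:1]2CC[C@H:9]1[C:8]2=[O:3]>>COC[C:6]1=[CH:9]CC[CH:1]=[C:7]1OC.[C-:8]#[O+:3]`, the bonds that have to break are C1-C8 and C9-C8. The step drawn here, read from left to right, is a cheletropic loss of carbon monoxide from a cyclic ketone to a diene. The reactant is a bridged bicyclic ketone, a six-membered carbon ring spanned by a one-carbon carbonyl bridge. The bridge carbon C8 carries O3 as its carbonyl oxygen and is bonded to the ring carbons C1 and C9, each of which carries one hydrogen and one methylene group of a two-carbon link. C1 is also bonded to C7, which bears a methoxy group; C9 is also bonded to C6, which bears a methoxymethyl group; C7 and C6 share the double bond of the ketone. Two molecules stand on the product side. One is the diene, a six-membered carbon ring with two double bonds. The other is carbon monoxide, made of C8 and O3 alone and drawn with a triple bond, a formal negative charge on C8 and a formal positive charge on O3. No new pair of atoms becomes bonded. C1-C7 rises to a double bond, C6-C9 rises to a double bond, and C7-C6 drops to a single bond. C1 and C9, drawn as stereocentres in the ketone, are drawn as alkene carbons in the diene. The comparison is of electronic energies in the gas phase; one set of geometries, optimised at B3LYP-D3(BJ)/def2-SVP, serves both levels; a reaction energy is the difference between the separate, relaxed molecules of the two sides. The reaction energy of this step is 2.4 kcal/mol at M06-2X/def2-TZVP, 5.1 kcal/mol at ωB97M-V/def2-TZVP: a shift of +2.7 kcal/mol. Over 454 counted steps of this class, the shift has its median at +1.8 kcal/mol; +1.0 kcal/mol to +2.6 kcal/mol holds eight of ten; among those counted, this step lies over that span. On a further step of the class, add 1.8 kcal/mol to the value at M06-2X/def2-TZVP, and the result estimates that step's reaction energy at ωB97M-V/def2-TZVP; 0.8 kcal/mol is the margin (how far that span reaches from its median); it is the shift's spread that the margin measures: how near either level comes to the true value is another matter. Applied to this step, the rule turns 2.4 kcal/mol into 4.2 kcal/mol (plus 1.8 kcal/mol); the value computed at ωB97M-V/def2-TZVP is 5.1 kcal/mol; the two values lie 0.9 kcal/mol apart, outside the margin.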